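`C[C:5]1=[CH:7][C@@H:4](c2ccncc2)[O:9]1>>C[C:5](/[CH:7]=[CH:4]/c1ccncc1)=[O:9]`

`C[C:5]1=[CH:7][C@H:4](F)[O:9]1>>C[C:5](/[CH:7]=[CH:4]/F)=[O:9]`

The pair shown is made of two reactions of a single class: each time, from left to right as drawn, a four-electron ring opening of a 2H-oxete.

The single change between the two members is the group on C4: a 4-pyridyl group in the 4-pyridyl member, a fluorine atom in the fluoro member. On the left-hand side of each reaction stands one molecule, a four-membered ring of one oxygen atom and three carbon atoms with one carbon-carbon double bond. The ring atoms are, in sequence, O9, C5, C7 and C4; C5 carries a methyl group, and the double bond lies between C5 and C7. On the right-hand side stands one open-chain molecule, a ketone with C5 as its carbonyl carbon and C4 at the end of the chain. The O9-C4 bond breaks, which opens the ring; no bond joins a pair of atoms that was unbonded on the left-hand side. O9-C5 rises to a double bond, C7-C4 rises to a double bond, and C5-C7 drops to a single bond. In both members the changed group stands directly on C4, an atom whose bonds change, on the left-hand side and on the right-hand side alike. The 4-pyridyl group is attached through the ring carbon opposite its nitrogen atom.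

Reaction energies are ranked with their signs, the more negative being the lower, and not ranked at 1.0 kcal/mol or less apart; the same structures, those optimised at B3LYP-D3(BJ)/def2-SVP, are used at both levels; one definition serves both members: right-hand side less left-hand side, taken between the reactant and the product, each at its lowest located minimum; only the level changes; the reaction energies stay electronic and in the gas phase.

At B3LYP/def2-SVP, -30.7 kcal/mol is computed as the reaction energy of the 4-pyridyl member, -24.2 kcal/mol as that of the fluoro member; the two differ by 6.5 kcal/mol, with the 4-pyridyl member the lower.

The 4-pyridyl member has a reaction energy of -30.8 kcal/mol at B3LYP-D3(BJ)/def2-SVP, the fluoro member one of -24.8 kcal/mol, so that the 4-pyridyl member lies 6.0 kcal/mol lower.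

Subtracting the 4-pyridyl member's reaction energy from the fluoro member's gives the energy of a formal exchange: the fluoro member's reaction forwards, the 4-pyridyl member's backwards.

Between B3LYP/def2-SVP and B3LYP-D3(BJ)/def2-SVP the shifts in reaction energy are -0.1 kcal/mol for the 4-pyridyl member, -0.6 kcal/mol for the fluoro member; the difference was +6.5 kcal/mol and becomes +6.0 kcal/mol: a change of 0.5 kcal/mol.

The count for this class covers 367 pairs built from 263 reactions: a reaction energy shifts by 0.6 kcal/mol in the median, a difference by 0.3 kcal/mol (sizes only); eight in ten differences change by 0.6 kcal/mol at most; 309 pairs can be ranked at B3LYP/def2-SVP, and at B3LYP-D3(BJ)/def2-SVP the ranking is unchanged in 296, reversed in none and lost, as too close, in 13; this pair is one of the pairs counted for the class.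

For one more pair from the class, the difference at B3LYP-D3(BJ)/def2-SVP can be put equal to the one at B3LYP/def2-SVP, a rule that is off by 0.6 kcal/mol or less eight times out of ten; the lower member stays the lower in 296 of 309 pairs that can be ranked; for a single reaction energy the median shift is 0.6 kcal/mol: at least twice a difference's 0.3 kcal/mol; whether either level is right in itself, these counts do not say.

Held against that rule, this pair's difference changes by 0.5 kcal/mol, within the rule's 0.6 kcal/mol; the 4-pyridyl member stays the lower member, at B3LYP/def2-SVP and at B3LYP-D3(BJ)/def2-SVP.

How often such an estimate holds was counted on some computed cases of the class; for further cases it may hold less often.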